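`Cl[C:4]1=[C:10](C2CC2)[O:8][C:1](=[O:9])[C:7]1=[O:6]>>[O+:9]#[C-:1].Cl[C:4]([C:10](C1CC1)=[O:8])=[C:7]=[O:6]`

`Fc1ccc([C:10]2=[C:4](Cl)[C:7](=[O:6])[C:1](=[O:9])[O:8]2)cc1>>[O+:9]#[C-:1].Fc1ccc([C:10](=[O:8])[C:4](Cl)=[C:7]=[O:6])cc1`

The two reactions shown share their class: either one, taken from left to right as drawn, is a loss of carbon monoxide from a furan-2,3-dione to an alpha-oxoketene.

The cyclopropyl member and the 4-fluorophenyl member share the same change at the core: one molecule on the left-hand side, two on the right-hand side. On the left stands a five-membered ring of four carbons and one oxygen. Going round it, the atoms run C1, C7, C4, C10, O8 and back to C1; C1 and C7 are carbonyl carbons with O9 and O6, and C4 carries the chlorine. On the right stand carbon monoxide, made up of C1 and O9, and an open chain in which C10 is a ketone carbon and C7 with O6 closes the chain as a ketene. Two ring bonds break, O8-C1 and C1-C7. O8-C10 rises to a double bond, and C7-C4 rises to a double bond. C4-C10 drops to a single bond. C1-O9, a double bond on the left, is a triple bond on the right, with a formal charge on each of its atoms.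

The one group that is changed stands on C10: a cyclopropyl ring in the cyclopropyl member, a 4-fluorophenyl ring in the 4-fluorophenyl member. C10 is itself an atom whose bonds change, and the group sits directly on it on both sides: on the left on the ring carbon between O8 and C4, on the right on the ketone carbon.

One definition serves both members: right-hand side less left-hand side, taken between the separate, relaxed molecules of the two sides; lower means further towards the negative; at 1.0 kcal/mol or less apart, two reaction energies are too close to call; reactants and products keep the structures optimised at B3LYP-D3(BJ)/def2-SVP, at whichever level their energy is computed; only the level changes; the reaction energies stay electronic and in the gas phase.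

The reaction energies at M06-2X/def2-TZVP are 19.5 kcal/mol (the cyclopropyl member) and 21.8 kcal/mol (the 4-fluorophenyl member): a difference of 2.3 kcal/mol, and the cyclopropyl member lies lower.

Taken at ωB97M-V/def2-TZVP, the reaction energy is 18.6 kcal/mol in the cyclopropyl member's case and 20.5 kcal/mol in the 4-fluorophenyl member's; the cyclopropyl member's reaction energy is the lower of the two, by 1.9 kcal/mol.

The 4-fluorophenyl member's reaction energy less the cyclopropyl member's equals the energy of an exchange on paper, in which the 4-fluorophenyl member's reaction runs forwards and the cyclopropyl member's backwards.

Between M06-2X/def2-TZVP and ωB97M-V/def2-TZVP the shifts in reaction energy are -0.9 kcal/mol for the cyclopropyl member, -1.3 kcal/mol for the 4-fluorophenyl member; with its sign, the difference is +2.3 kcal/mol before and +1.9 kcal/mol after the change, 0.4 kcal/mol apart.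

In this class, where 345 pairs of 238 reactions are counted, this change of level shifts a reaction energy by 0.6 kcal/mol and the difference within a pair by 0.2 kcal/mol, median sizes; in eight pairs out of ten the difference changes by at most 0.7 kcal/mol; for the 197 pairs that can be ranked at M06-2X/def2-TZVP, the ranking at ωB97M-V/def2-TZVP is the same in 184, reversed in none and too close to call in 13; this pair is part of that count.

For one more pair from the class, carry the difference at M06-2X/def2-TZVP over unchanged; eight times out of ten the difference at ωB97M-V/def2-TZVP lies within 0.7 kcal/mol of that; the lower member stays the lower in 184 of 197 pairs that can be ranked; single reaction energies are shifted at least twice as much, 0.6 kcal/mol against 0.2 kcal/mol in the median; agreement between the two settings is counted; the accuracy of either level is a separate matter.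

Carried over unchanged, this pair's difference would be off by 0.4 kcal/mol, within the 0.7 kcal/mol allowed; and the cyclopropyl member keeps the lower reaction energy from M06-2X/def2-TZVP to ωB97M-V/def2-TZVP.

How often such an estimate holds was counted on some computed cases of the class; for further cases it may hold less often.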